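`C[C@@:6]1([CH:4]=O)[CH:2]=[CH:5][CH:3]=[C:8]1Cl`

One group changes between these two reactions: the group on C8 is chloro in one member and 2-chlorophenyl in the other. Take the chloro member, `C[C@@:6]1([CH:4]=O)[CH:2]=[CH:5][CH:3]=[C:8]1Cl>>C[C:6]1=[C:8](Cl)[CH:3]=[CH:5][C@H:2]1[CH:4]=O`, and set beside it the 2-chlorophenyl member, `C[C@:6]1([CH:4]=O)[CH:2]=[CH:5][CH:3]=[C:8]1c1ccccc1Cl>>C[C:6]1=[C:8](c2ccccc2Cl)[CH:3]=[CH:5][C@@H:2]1[CH:4]=O`.

What do you see in each? A five-membered carbon ring with two double bonds, and one ring carbon that carries a methyl group and a formyl group. Follow the formyl carbon. C4-C6 breaks and C4-C2 forms, so the formyl group moves from C6 to the neighbouring ring carbon. In the same step, C6-C8 rises to a double bond, C3-C8 drops to a single bond, C5-C3 rises to a double bond and C2-C5 drops to a single bond.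

Where does the varied group stand? C8 neither gains nor loses a neighbour, and it is bonded directly to C6, the carbon that gives up C4. So you have three questions. Does the swap on C8 change the barrier? How far have the two bonds to C4 come at each transition state? Where does each step end?

Before any number, a word on the convention: energies are given in electronic energy at ωB97M-V/def2-TZVP//B3LYP-D3(BJ)/def2-SVP in the gas phase, unless something else is named, and a barrier is counted from the reactant at its lowest located minimum. What, then, does the swap do? Going from the chloro member to the 2-chlorophenyl member lowers the barrier in electronic energy above the reactant at its lowest located minimum at ωB97M-V/def2-TZVP//B3LYP-D3(BJ)/def2-SVP in the gas phase by 1.6 kcal/mol, from 14.9 kcal/mol to 13.3 kcal/mol.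

Now go to the transition states, with one more convention in hand: by bond order is meant the Wiberg bond order in the IAO basis, at B3LYP-D3(BJ)/def2-SVP. Start with C4-C6, the bond beside the varied group, then turn to C4-C2, at the far side of the moving carbon. How do these two stand in the chloro member? C4-C6 and C4-C2 are about equally far along at the transition state of the chloro member. And across the pair? The two members are about the same in the mean share of their change in bond order that the two forming and breaking bonds have made, the share of its change in bond order that C4-C2 has made, the share of its change in bond order that C4-C6 has made and the synchronicity, all at the transition state. Where do the two saddle points lie on the path? The transition state is central in both members.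

Where does the step end? In the calculation, the reaction energy in electronic energy between the separate, relaxed molecules of the two sides at ωB97M-V/def2-TZVP//B3LYP-D3(BJ)/def2-SVP in the gas phase for the chloro member, -1.6 kcal/mol, and that for the 2-chlorophenyl member, -1.7 kcal/mol, are about the same.

Take one last look at the two barriers, with the method that gave the geometries: the barrier in electronic energy above the reactant at its lowest located minimum at B3LYP-D3(BJ)/def2-SVP in the gas phase for the chloro member, 14.0 kcal/mol, and that for the 2-chlorophenyl member, 13.3 kcal/mol, are about the same.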